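Which groups sit at the reacting atoms of this step, and which bonds differ between its two sides?

Read the groups at the reacting atoms straight off the drawing: `C[Se@:8](=[O:7])[C:1]1(C(=O)C(F)(F)F)CC[CH2:4]1>>C[Se:8][OH:7].O=C(C(F)(F)F)[C:1]1=[CH:4]CC1`.

The step drawn here, read from left to right, is a selenoxide syn elimination.

The left side is one molecule, `C[Se@:8](=[O:7])[C:1]1(C(=O)C(F)(F)F)CC[CH2:4]1`. C1 belongs to a four-membered carbon ring and carries two groups beyond its ring bonds: a trifluoroacetyl group and the selenium atom Se8. Se8 bears a methyl group and O7, drawn with a double bond. C4 is the ring neighbour of C1, a methylene carbon, and H4 is one of its two hydrogens.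

The right side is two molecules. One is `C[Se:8][OH:7]`, in which Se8 bears the methyl group and O7, and O7 bears the former H4. The other is `O=C([C:1]1=[CH:4]CC1)C(F)(F)F`, a four-membered carbon ring with a double bond between C1 and C4 and the trifluoroacetyl group on C1.

H4 passes from C4 to O7: the H4-O7 bond forms and H4-C4 breaks. C1-Se8 breaks too, which parts the selenium fragment from the ring. C4-C1 rises to a double bond, and Se8-O7 drops to a single bond.

A reaction energy is the difference between the separate, relaxed molecules of the two sides; the comparison is of electronic energies in the gas phase; one set of geometries, optimised at B3LYP-D3(BJ)/def2-SVP, serves both levels.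

At M06-2X/def2-TZVP this step's reaction energy is 3.1 kcal/mol; at ωB97M-V/def2-TZVP it is 4.4 kcal/mol, a shift of +1.3 kcal/mol.

Within the class, over 151 counted steps, the median shift is +1.0 kcal/mol and eight of ten fall between +0.6 kcal/mol and +1.5 kcal/mol; not among those counted, this step lies inside that span.

With a further step of this class in hand, the class's rule gives that step's reaction energy at ωB97M-V/def2-TZVP as the one at M06-2X/def2-TZVP plus 1.0 kcal/mol, usually to within 0.5 kcal/mol (how far that span reaches from its median); such a margin covers the move from one level to the other and says nothing of the error left at the second.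

Applied to this step, the rule turns 3.1 kcal/mol into 4.1 kcal/mol (plus 1.0 kcal/mol), against 4.4 kcal/mol at ωB97M-V/def2-TZVP; the two values lie 0.3 kcal/mol apart, inside the margin; taken over unchanged, the value at M06-2X/def2-TZVP would lie 1.3 kcal/mol from the one at ωB97M-V/def2-TZVP.

How often such an estimate holds was counted on some computed cases of the class; for further cases it may hold less often.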